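`C/[CH:2]=[CH:4]/[CH2:8][O:6]/[CH:7]=[CH:5]/c1ccc(C#N)cc1`

The ring in which the bonds change holds six atoms at the saddle point, C2, C4, C8, O6, C7 and C5, and it lies in a chair; these atoms are marked in the reaction `C/[CH:2]=[CH:4]/[CH2:8][O:6]/[CH:7]=[CH:5]/c1ccc(C#N)cc1>>C[C@H:2]([CH:4]=[CH2:8])[C@H:5](c1ccc(C#N)cc1)[CH:7]=[O:6]`.

In the reactant the same atoms form an open chain. C2 carries the methyl group and is double-bonded to C4, C4 is joined to C8, C8 to O6, O6 to C7, and C7 is double-bonded to C5, which carries the cyanophenyl group. C5-C2 is the new bond, and O6-C8 breaks. C7-O6 rises to a double bond and C8-C4 rises to a double bond, while C5-C7 drops to a single bond and C4-C2 drops to a single bond. The step drawn here, read from left to right, is a Claisen-type [3,3]-sigmatropic rearrangement of an allyl vinyl or allyl aryl ether, sulfide or amine.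

The saddle point and the minima on both sides were optimised at B3LYP-D3(BJ)/def2-SVP. The levels B3LYP-D3(BJ)/def2-TZVP and ωB97M-V/def2-TZVP are single points on those structures. What does each of them do to the barrier, and how high is the barrier at each level? Unless the sentence names something else, read every energy as electronic energy at B3LYP-D3(BJ)/def2-SVP in the gas phase and every barrier as measured from the reactant at its lowest located minimum.

Begin with the basis set. What happens to the barrier when the basis set alone is changed? In electronic energy in the gas phase, the change from B3LYP-D3(BJ)/def2-SVP to B3LYP-D3(BJ)/def2-TZVP//B3LYP-D3(BJ)/def2-SVP lowers the barrier, counted from the reactant at its lowest located minimum, by 1.4 kcal/mol.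

What happens when the density functional method is changed as well? In electronic energy in the gas phase, the change from B3LYP-D3(BJ)/def2-SVP to ωB97M-V/def2-TZVP//B3LYP-D3(BJ)/def2-SVP raises the barrier, counted from the reactant at its lowest located minimum, by 6.2 kcal/mol.

How high, then, is the barrier itself at each level? Keeping the structures of the saddle point and of the minima on both sides as B3LYP-D3(BJ)/def2-SVP gave them, the barrier in electronic energy above the reactant at its lowest located minimum in the gas phase is 24.8 kcal/mol at B3LYP-D3(BJ)/def2-SVP, 23.4 kcal/mol at B3LYP-D3(BJ)/def2-TZVP and 31.0 kcal/mol at ωB97M-V/def2-TZVP.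

That leaves the energy of the product relative to the reactant, taken in the same order of levels. For the geometry's own level, the calculation gives a reaction energy of -9.1 kcal/mol between the reactant and the product, each at its lowest located minimum, in electronic energy at B3LYP-D3(BJ)/def2-SVP in the gas phase. The next single point comes to a reaction energy of -8.6 kcal/mol between the reactant and the product, each at its lowest located minimum, in electronic energy at B3LYP-D3(BJ)/def2-TZVP//B3LYP-D3(BJ)/def2-SVP in the gas phase. The remaining single point comes to a reaction energy of -12.3 kcal/mol between the reactant and the product, each at its lowest located minimum, in electronic energy at ωB97M-V/def2-TZVP//B3LYP-D3(BJ)/def2-SVP in the gas phase.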